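In the reaction `C[C:5]#[N+:6][N-:4]/[CH:8]=[N:3]/c1ccccc1>>C[c:5]1[n:6][n:4][cH:8][n:3]1-c1ccccc1`, a methyl group sits on C5 and a phenyl group on N3, and these two atoms stand at the ends of an open chain. The step drawn here, read from left to right, is a ring closure of an N-imidoyl nitrile imine to a 4H-1,2,4-triazole. The reactant `C[C:5]#[N+:6][N-:4]/[CH:8]=[N:3]/c1ccccc1` links C5, N6, N4, C8 and N3 in that sequence. C5 is joined to N6 by a triple bond; N6 carries a formal positive charge and N4 a formal negative charge. N4 is singly bonded to C8, which bears one hydrogen and is doubly bonded to N3. The product `C[c:5]1[n:6][n:4][cH:8][n:3]1-c1ccccc1` is a neutral molecule built on a five-membered ring of three nitrogens and two carbons. The new bond is C5-N3, and it closes the ring. No bond is lost. C5 has two bonded neighbours in the reactant, the methyl carbon and N6, and three in the product; N3 has two in the reactant, C8 and the phenyl carbon, and three in the product. With localised bonds drawn in the ring, the triple bond C5-N6 becomes a double bond, N4-C8 rises to a double bond, and C8-N3 drops to a single bond. Both formal charges of the reactant are gone in the product.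

The comparison is of electronic energies in the gas phase; each reaction energy is taken between the reactant and the product, each at its lowest located minimum; the geometries come from B3LYP-D3(BJ)/def2-SVP and stay the same at both levels. This step's reaction energy reads -53.4 kcal/mol at M06-2X/def2-TZVP and -57.4 kcal/mol at ωB97M-V/def2-TZVP: the reaction energy shifts by -4.0 kcal/mol. Among the 33 steps counted for this class, the same change of level shifts the reaction energy by -3.8 kcal/mol in the median, by -4.3 kcal/mol to -3.4 kcal/mol in eight of ten; this step is among those counted and lies inside that span. As to a further step of the class, take 3.8 kcal/mol off the value at M06-2X/def2-TZVP, and the result estimates its reaction energy at ωB97M-V/def2-TZVP, give or take 0.5 kcal/mol (how far the span above reaches from its median); the margin tells how well the one level can stand in for the other in this class, not how accurate either is. On this step: -53.4 kcal/mol less 3.8 kcal/mol gives -57.2 kcal/mol; at ωB97M-V/def2-TZVP the calculation gives -57.4 kcal/mol, 0.2 kcal/mol away, inside the margin.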